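`N#C[C:3]([CH:1]=[CH2:6])=[CH2:5].C[C:9](C1CC1)=[S:8]>>C[C@:9]1(C2CC2)[CH2:6][CH:1]=[C:3](C#N)[CH2:5][S:8]1`

`N#C[C:3]([CH:1]=[CH2:6])=[CH2:5].C[C:9](c1ccccc1)=[S:8]>>C[C@@:9]1(c2ccccc2)[CH2:6][CH:1]=[C:3](C#N)[CH2:5][S:8]1`

Each of the two reactions drawn here, read from left to right, is a hetero-Diels-Alder reaction of a diene with a thiocarbonyl compound.

One group separates the two structures: the substituent on C9 of the thiocarbonyl compound is a cyclopropyl ring in the cyclopropyl member and a phenyl ring in the phenyl member. The rest of the two drawings is identical. The diene is the same molecule in both members, a chain of four carbons in the sequence C6, C1, C3, C5. One double bond joins C6 and C1, the other joins C3 and C5, and C3 carries a cyano group. In the thiocarbonyl compound, C9 is double-bonded to the sulfur atom S8 and also bears a methyl group. In both members two bonds form: C6-C9 joins one methylene end of the diene to the thiocarbonyl carbon, and C5-S8 joins the other methylene end to sulfur. C9-S8 drops to a single bond, as do C6-C1 and C3-C5, while C1-C3 rises to a double bond. The varied group therefore sits directly on C9, an atom that gains a bond, and one atom away from S8. Each product is a six-membered ring of S8, C9, C6, C1, C3 and C5, with one ring double bond between C1 and C3. The cyano group stays on C3, and C9 carries the methyl group and the cyclopropyl or phenyl ring.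

The level and the medium stay the same throughout: B3LYP-D3(BJ)/def2-SVP, in the gas phase; at 1.0 kcal/mol or less a gap counts as too close to call; each structure is optimised at B3LYP-D3(BJ)/def2-SVP, and the harmonic frequencies are computed on it at the same level; for either member a barrier is the height above the separated molecules; for the free energies every molecule counts as an ideal gas at 1 atm and 298.15 K; from two separated molecules a barrier in free energy also counts the free motion that is lost when the two move as one at the saddle point, which the electronic energy leaves out. The barriers in electronic energy are 8.1 kcal/mol for the cyclopropyl member and 5.1 kcal/mol for the phenyl member; the phenyl member's is the lower by 3.0 kcal/mol. In free energy one finds a barrier of 22.7 kcal/mol for the cyclopropyl member and of 19.5 kcal/mol for the phenyl member; the gap is 3.2 kcal/mol, and the lower barrier is the phenyl member's. With the change of the kind of energy the cyclopropyl member's barrier moves by +14.6 kcal/mol and the phenyl member's by +14.4 kcal/mol; the phenyl member's barrier less the cyclopropyl member's makes a gap of -3.0 kcal/mol before the change and of -3.2 kcal/mol after, a move of 0.2 kcal/mol. Taking the counted pairs of the class together, 80 pairs of 107 reactions, 14.8 kcal/mol is the median size of a barrier's move and 0.2 kcal/mol that of a gap's; eight of ten gaps move by 0.6 kcal/mol or less; where the gap is called in electronic energy, in 57 pairs, the order holds in free energy in 54, turns in none and is too close to call in 3; this pair is among those counted. Where a further pair of the class comes in, the gap in electronic energy carries over to free energy as it is, within 0.6 kcal/mol in eight cases of ten; a barrier by itself moves by 14.8 kcal/mol in the median, at least twice as far as a gap (0.2 kcal/mol); the 0.6 kcal/mol comes from the spread of the gaps' moves and says nothing of the error of the harmonic treatment. Here the gap moves by 0.2 kcal/mol, which is within the allowance of 0.6 kcal/mol; the order of the two holds, with the phenyl member the lower in electronic energy as in free energy.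

How often such an estimate holds was counted on some computed cases of the class; for further cases it may hold less often.

Outside that comparison, on the same geometries, the more reliable ωB97M-V/def2-TZVP gives electronic barriers of 14.8 kcal/mol for the cyclopropyl member and 13.2 kcal/mol for the phenyl member.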